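Read the drawing first: in `c1ccc2c(c1)O[BH:6]O2`, B6 carries H6 and two oxygens of a ring fused to a benzene ring, and in `[CH:1]#[CH:2]`, C1 and C2 each carry one hydrogen and share a triple bond. The whole step, as drawn: `[CH:1]#[CH:2].c1ccc2c(c1)O[BH:6]O2>>c1ccc2c(c1)O[B:6]([CH:1]=[CH2:2])O2`. Two bonds form, C1-B6 and C2-H6, and one breaks, B6-H6. The step drawn here, read from left to right, is a hydroboration of an alkyne by a free monomeric borane, boron and hydrogen adding to one side over four centres.

Now the forecast from the structures alone. The forecaster reasoned that the two oxygens would feed lone-pair density into the empty boron p orbital and blunt its Lewis acidity. It reasoned that this should push the barrier above that of an unsubstituted borane. The forecaster assumed that the symmetric alkyne would pay no regiochemical penalty. The forecaster thought that the carbon-carbon pi bond would be strong and reluctant to distort, which should add somewhat to the cost. For the overall energy, the forecaster reasoned that trading that pi bond and the boron-hydrogen bond for a carbon-boron bond and a carbon-hydrogen bond should make the step strongly exothermic. It expected the conjugated vinyl product to gain some extra stabilisation.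

So: how high is the climb? The level is ωB97M-V/def2-TZVP//B3LYP-D3(BJ)/def2-SVP in the gas phase and the energies are given in electronic energy, unless something else is named; a barrier is counted from the separated molecules. The calculation gives a barrier of 33.1 kcal/mol in electronic energy above the separated molecules at ωB97M-V/def2-TZVP//B3LYP-D3(BJ)/def2-SVP in the gas phase. The blind forecast of 22.0 kcal/mol for the barrier in electronic energy above the separated molecules at ωB97M-V/def2-TZVP//B3LYP-D3(BJ)/def2-SVP in the gas phase was 11.1 kcal/mol too low.

Same saddle point, other kinds of energy. First on the ladder is a barrier of 33.3 kcal/mol in electronic energy with zero-point energy above the separated molecules at ωB97M-V/def2-TZVP//B3LYP-D3(BJ)/def2-SVP in the gas phase. Next stands a barrier of 32.5 kcal/mol in enthalpy above the separated molecules at ωB97M-V/def2-TZVP//B3LYP-D3(BJ)/def2-SVP in the gas phase. The free energy then brings a barrier of 42.7 kcal/mol in free energy (harmonic, 1 atm) above the separated molecules at ωB97M-V/def2-TZVP//B3LYP-D3(BJ)/def2-SVP in the gas phase. The low-mode treatment gives a barrier of 43.0 kcal/mol in free energy (low modes after Grimme, 1 atm) above the separated molecules at ωB97M-V/def2-TZVP//B3LYP-D3(BJ)/def2-SVP in the gas phase. The standard state of a free energy for dissolved molecules is a fixed concentration of unit molarity, whereas a pressure defines it for gases. On that footing the calculation has a barrier of 40.9 kcal/mol in free energy (harmonic, 1 M) above the separated molecules at ωB97M-V/def2-TZVP//B3LYP-D3(BJ)/def2-SVP in the gas phase. The low-mode variant of it is a barrier of 41.1 kcal/mol in free energy (low modes after Grimme, 1 M) above the separated molecules at ωB97M-V/def2-TZVP//B3LYP-D3(BJ)/def2-SVP in the gas phase.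

Now the same geometries under other levels: the barrier in electronic energy above the separated molecules in the gas phase, always with the saddle point and the minima on both sides as optimised at B3LYP-D3(BJ)/def2-SVP, comes to 30.1 kcal/mol at B3LYP-D3(BJ)/def2-SVP, 31.9 kcal/mol at B3LYP-D3(BJ)/6-31G(d), 27.7 kcal/mol at PBE0-D3(BJ)/def2-TZVP, 28.5 kcal/mol at ωB97X-D/def2-SVP and 33.1 kcal/mol at ωB97M-V/def2-TZVP. Taken against the geometry's own level, going from B3LYP-D3(BJ)/def2-SVP to B3LYP-D3(BJ)/6-31G(d)//B3LYP-D3(BJ)/def2-SVP, in electronic energy in the gas phase, raises the barrier, counted from the separated molecules, by 1.8 kcal/mol. Likewise, going from B3LYP-D3(BJ)/def2-SVP to PBE0-D3(BJ)/def2-TZVP//B3LYP-D3(BJ)/def2-SVP, in electronic energy in the gas phase, lowers the barrier, counted from the separated molecules, by 2.4 kcal/mol. Going from B3LYP-D3(BJ)/def2-SVP to ωB97X-D/def2-SVP//B3LYP-D3(BJ)/def2-SVP, in electronic energy in the gas phase, lowers the barrier, counted from the separated molecules, by 1.6 kcal/mol.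

Continuum solvent comes last. For acetonitrile, going from the gas phase to a conductor-like polarizable continuum model of acetonitrile at B3LYP-D3(BJ)/def2-SVP, in electronic energy, lowers the barrier, counted from the separated molecules, by 3.3 kcal/mol. Going from the gas phase to the SMD (solvation model based on density) continuum model of acetonitrile at B3LYP-D3(BJ)/def2-SVP, in electronic energy, lowers the barrier, counted from the separated molecules, by 4.2 kcal/mol. For toluene, going from the gas phase to a conductor-like polarizable continuum model of toluene at B3LYP-D3(BJ)/def2-SVP, in electronic energy, lowers the barrier, counted from the separated molecules, by 1.8 kcal/mol. Going from the gas phase to the SMD (solvation model based on density) continuum model of toluene at B3LYP-D3(BJ)/def2-SVP, in electronic energy, lowers the barrier, counted from the separated molecules, by 2.5 kcal/mol.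

Where does the step lead? The path closes with a -47.5 kcal/mol reaction energy in electronic energy between the minima at the two ends of the path at ωB97M-V/def2-TZVP//B3LYP-D3(BJ)/def2-SVP in the gas phase. The same path has a -51.3 kcal/mol reaction energy in electronic energy between the minima at the two ends of the path at B3LYP-D3(BJ)/def2-SVP in the gas phase. The step also shows a -51.1 kcal/mol reaction energy in electronic energy between the separate, relaxed molecules of the two sides at ωB97M-V/def2-TZVP//B3LYP-D3(BJ)/def2-SVP in the gas phase. The blind forecast of -37.0 kcal/mol for the reaction energy in electronic energy between the separate, relaxed molecules of the two sides at ωB97M-V/def2-TZVP//B3LYP-D3(BJ)/def2-SVP in the gas phase was 14.1 kcal/mol too high.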